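Two bonds have to be made in `O=[C:9]=[C:4](F)F.CC[C:6]#[C:8]C(=O)N(C)C>>CC[C:6]1=[C:8](C(=O)N(C)C)[C:4](F)(F)[C:9]1=O`: C4-C8 and C9-C6. No bond is drawn as broken outright, yet two bonds give up order in the drawing: C4-C9 drops to a single bond, and the triple bond C6-C8 ends as a double bond. C4 carries both fluorine atoms, and C9 keeps its oxygen atom. C8 bears the dimethylamide group, and C6 bears the ethyl group. The product `CCC1=C(C(=O)N(C)C)C(F)(F)C1=O` holds a four-membered ring.

The step drawn here, read from left to right, is a [2+2] cycloaddition of a ketene with an alkyne to a cyclobutenone.

Three matters stay open for a reader of these structures. How high is the saddle point on the way to that ring? How many figures can properly be quoted for one and the same saddle point, once the kind of energy changes? And where does the step end?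

For what comes, unless something else is named, barriers are counted from the complex of the two partners and given in electronic energy, in the gas phase, at ωB97M-V/def2-TZVP//B3LYP-D3(BJ)/def2-SVP. For the bare electronic energy, the calculation finds a 13.5 kcal/mol barrier in electronic energy above the complex of the two partners at ωB97M-V/def2-TZVP//B3LYP-D3(BJ)/def2-SVP in the gas phase.

Going from electronic energy to electronic energy with zero-point energy at B3LYP-D3(BJ)/def2-SVP in the gas phase moves the barrier, counted from the complex of the two partners, by 0.3 kcal/mol: the two values count as about the same. Quoted with that term, the step has a 13.2 kcal/mol barrier in electronic energy with zero-point energy above the complex of the two partners at ωB97M-V/def2-TZVP//B3LYP-D3(BJ)/def2-SVP in the gas phase.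

Going from electronic energy to enthalpy at B3LYP-D3(BJ)/def2-SVP in the gas phase lowers the barrier, counted from the complex of the two partners, by 1.2 kcal/mol. Quoted that way, the step has a 12.3 kcal/mol barrier in enthalpy above the complex of the two partners at ωB97M-V/def2-TZVP//B3LYP-D3(BJ)/def2-SVP in the gas phase.

Going from electronic energy to free energy (harmonic, 1 atm) at B3LYP-D3(BJ)/def2-SVP in the gas phase raises the barrier, counted from the complex of the two partners, by 2.0 kcal/mol. The corresponding figure is a 15.5 kcal/mol barrier in free energy (harmonic, 1 atm) above the complex of the two partners at ωB97M-V/def2-TZVP//B3LYP-D3(BJ)/def2-SVP in the gas phase.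

The treatment of low modes after Grimme gives each vibration an entropy between that of a harmonic oscillator and that of a free rotor, closer to the rotor the softer the vibration, while zero-point energy and enthalpy stay harmonic. Going from electronic energy to free energy (low modes after Grimme, 1 atm) at B3LYP-D3(BJ)/def2-SVP in the gas phase moves the barrier, counted from the complex of the two partners, by 1.0 kcal/mol: the two values count as about the same. Quoted with those low modes, the step has a 14.5 kcal/mol barrier in free energy (low modes after Grimme, 1 atm) above the complex of the two partners at ωB97M-V/def2-TZVP//B3LYP-D3(BJ)/def2-SVP in the gas phase.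

The standard state is the remaining choice. The harmonic treatment at the other standard state gives a 15.5 kcal/mol barrier in free energy (harmonic, 1 M) above the complex of the two partners at ωB97M-V/def2-TZVP//B3LYP-D3(BJ)/def2-SVP in the gas phase. The low modes after Grimme at that same standard state give a 14.5 kcal/mol barrier in free energy (low modes after Grimme, 1 M) above the complex of the two partners at ωB97M-V/def2-TZVP//B3LYP-D3(BJ)/def2-SVP in the gas phase.

Where does the step lead? The path closes with a reaction energy of -64.7 kcal/mol in electronic energy between the minima at the two ends of the path at B3LYP-D3(BJ)/def2-SVP in the gas phase. The calculation finds a reaction energy of -67.3 kcal/mol in electronic energy between the minima at the two ends of the path at ωB97M-V/def2-TZVP//B3LYP-D3(BJ)/def2-SVP in the gas phase.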